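Let me start with what is drawn. One partner is `[N-:2]=[N+:5]=[O:6]`, a chain of three atoms: a terminal nitrogen, a central nitrogen, an oxygen. The drawing puts a formal negative charge on the terminal nitrogen and a formal positive charge on the central one. The other partner is `COC([CH:3]=[C:9](C)C)OC`. Its double bond has two different ends. One end carries two methyl groups and no hydrogen. The other end carries one hydrogen and a carbon with two methoxy groups on it. I write the labels down now. N2 is the terminal nitrogen, N5 the central nitrogen, O6 the oxygen. C9 is the alkene carbon with the two methyl groups. C3 is the alkene carbon next to the methoxy-bearing carbon.

The chain has two ends and the double bond has two ends, so there are two ways to join them. I take one way: `[N-:2]=[N+:5]=[O:6].COC(OC)[CH:3]=[C:9](C)C>>COC(OC)[C@H:3]1[N:2]=[N:5][O:6][C:9]1(C)C`. Here N2-C3 forms and O6-C9 forms. This is the methyl-bearing carbon at oxygen path, and its ring is `COC(OC)[C@H]1N=NOC1(C)C`. I take the other way: `[N-:2]=[N+:5]=[O:6].COC(OC)[CH:3]=[C:9](C)C>>COC(OC)[C@H:3]1[O:6][N:5]=[N:2][C:9]1(C)C`. Here N2-C9 forms and O6-C3 forms. This is the methyl-bearing carbon at nitrogen path, and its ring is `COC(OC)[C@H:3]1[O:6][N:5]=[N:2][C:9]1(C)C`. Each product is a ring of five atoms. On either path two bonds form. O6-N5 drops to a single bond. The double bond between C3 and C9 drops to a single bond. I commit to this fork and move on.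

What should the structures alone suggest? The forecaster reasoned that N2 would be the nucleophilic end of the dipole, which is probably mistaken, as in nitrous oxide that end is usually the oxygen. On that premise the forecaster reasoned that O6 would be the electrophilic end and would pair with a carbon carrying positive charge, a mistaken link, since a nucleophilic end, not an electrophilic one, seeks positive charge. It thought that the two methyl groups on C9 would stabilize such a charge. It thought that the group on C3 would be mildly withdrawing and, probably mistakenly, that this would make C3 the better site for a nucleophile, when C9 is more likely the electron-poor end of the double bond. The forecaster pictured N2 reaching C3 and charge building at C9. It reasoned that O6 would then capture that charge. It argued that the other pairing would fight the polarization of both partners. The forecaster expected that the path with oxygen on C9 would have the lower barrier. It also expected that the gap between the two barriers would be clear.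

The level is ωB97M-V/def2-TZVP//B3LYP-D3(BJ)/def2-SVP in the gas phase, the energies are given in electronic energy and a barrier is counted from the complex of the two partners, unless something else is named. On the order of the two barriers, the blind forecast that the methyl-bearing carbon at oxygen path would have the lower barrier holds: the barrier in electronic energy above the complex of the two partners at ωB97M-V/def2-TZVP//B3LYP-D3(BJ)/def2-SVP in the gas phase on the methyl-bearing carbon at oxygen path, 31.4 kcal/mol, is lower than that on the methyl-bearing carbon at nitrogen path, 33.8 kcal/mol. The blind forecast of 3.0 kcal/mol for the gap by which the methyl-bearing carbon at oxygen path would lie below the other, both barriers taken in electronic energy above the complex of the two partners at ωB97M-V/def2-TZVP//B3LYP-D3(BJ)/def2-SVP in the gas phase, came out 0.6 kcal/mol too large, which counts as a hit.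

Now I go to the geometry. At each transition state the reacting atoms form a ring of five atoms. I start with the path that puts oxygen on C9. The optimised saddle point has O6-C9 at 2.13 Å and N2-C3 at 2.01 Å at the transition state of the methyl-bearing carbon at oxygen path. The rival saddle point has O6-C3 at 2.10 Å and N2-C9 at 2.02 Å at the transition state of the methyl-bearing carbon at nitrogen path. The bond orders are of Wiberg's kind, in the IAO basis, at B3LYP-D3(BJ)/def2-SVP. With that settled, I ask where each saddle point stands along its path. The transition state is early in both paths. The two paths are about the same in the mean share of their change in bond order that the two forming bonds have made and the synchronicity, all at the transition state.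

I turn to the products. The reaction energy in electronic energy between the minima at the two ends of the path at ωB97M-V/def2-TZVP//B3LYP-D3(BJ)/def2-SVP in the gas phase on the methyl-bearing carbon at oxygen path, -7.6 kcal/mol, is higher than that on the methyl-bearing carbon at nitrogen path, -10.0 kcal/mol.

Now I set the two paths side by side. The methyl-bearing carbon at oxygen path is favoured over the methyl-bearing carbon at nitrogen path, of the paths computed, and the barrier in electronic energy above the complex of the two partners at ωB97M-V/def2-TZVP//B3LYP-D3(BJ)/def2-SVP in the gas phase of the methyl-bearing carbon at oxygen path lies 2.4 kcal/mol below that of the methyl-bearing carbon at nitrogen path.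

One pair of barriers remains. The calculation has a barrier of 27.4 kcal/mol in electronic energy above the complex of the two partners at B3LYP-D3(BJ)/def2-SVP in the gas phase on the methyl-bearing carbon at oxygen path. Beside it stands a barrier of 29.5 kcal/mol in electronic energy above the complex of the two partners at B3LYP-D3(BJ)/def2-SVP in the gas phase on the methyl-bearing carbon at nitrogen path.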